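In `C#[CH:2].C[N:3](O)[C:4](=O)O>>C#[C:2][N:3](C)O.O=[CH:4]O`, C2 is a carbon of the triple bond of ethyne and carries H2, while N3 and C4 are neighbours in a carbamic acid: N3 carries a methyl group and a hydroxyl group, and C4 carries a carbonyl oxygen and a second hydroxyl group. In this step a carbon-hydrogen bond forms, a carbon-nitrogen bond forms, a carbon-hydrogen bond breaks and a carbon-nitrogen bond breaks; the steps of its class, steps that start from two molecules, taken from a public data set and computed anew, all share this pattern of bonds between the same elements. The class takes in which changing bonds share an atom and leaves out all else in a structure; in size the members go up to 9 non-hydrogen atoms. All four reacting atoms are drawn neutral, and neither reactant contains a ring. Ethyne reacts at C2, whose partner in the triple bond bears its own hydrogen and carries no label. The acid reacts at N3-C4, the bond that links the nitrogen to the carboxyl carbon. Two bonds break: C2-H2 in ethyne and N3-C4 in the acid. Two bonds form, each between the two molecules: N3-C2 and C4-H2. H2 passes from C2 to C4, and N3 passes from C4 to C2, an exchange of partners. At the saddle point the reacting atoms form a ring of four atoms. What is new in the products is a hydroxylamine whose nitrogen N3 bears the ethynyl group through C2, and formic acid, whose carbon C4 now bears the former H2. Counted from the separated molecules: electronic energies, gas phase, geometries from B3LYP-D3(BJ)/def2-SVP throughout. This step's barrier is 82.4 kcal/mol at B3LYP/def2-SVP and 77.2 kcal/mol at B3LYP-D3(BJ)/def2-SVP: it moves by -5.2 kcal/mol. That move has a median of -6.4 kcal/mol in its class (60 steps computed alike) and runs from -8.8 kcal/mol to -4.9 kcal/mol in eight of ten: this step lies inside that span. To estimate the barrier at B3LYP-D3(BJ)/def2-SVP of a next step computed alike, take its barrier at B3LYP/def2-SVP, add the median of the class and keep 2.4 kcal/mol as allowance; eight of ten or more of the counted steps lay inside. For this step the sum of 82.4 kcal/mol and the median is 76.0 kcal/mol; the barrier at B3LYP-D3(BJ)/def2-SVP is 77.2 kcal/mol, 1.2 kcal/mol away, within the allowance; without the median the distance is 5.2 kcal/mol. This step is itself among the 60 steps counted.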